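What does the saddle point of the step `c1(nn(/[CH:9]=[C:8](\[O:4][CH2:3][CH:1]=[CH2:2])C)c(=O)c2c1cccc2)-c1cccnc1>>c1cncc(c1)-c1nn(c(c2ccccc12)=O)[C@H:9]([C:8](=[O:4])C)[CH2:2][CH:1]=[CH2:3]` look like, and what does it cost? In kind, the step is a Claisen shift of an allyl enol ether.

The reactant holds a chain that can be read directly from the drawing: C2 is double-bonded to C1, C1 is bonded to C3, C3 to O4, O4 to C8, and C8 is double-bonded to C9. C2 and C3 are both methylene carbons. C8 carries a methyl group, while C9 carries one hydrogen and a ring nitrogen. That nitrogen belongs to a six-membered ring, where its neighbours are a second ring nitrogen and a carbonyl carbon. This ring is fused to a benzene ring and bears a pyridine ring as a substituent.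

In the product, C9 is bonded to C2, and O4 is no longer bonded to C3: C2-C9 forms and C3-O4 breaks. Around these two bonds, C8-C9 turns into a single bond, O4-C8 becomes double, C1-C3 becomes a double bond, and C2-C1 becomes single. C8 is now a ketone carbon, C9 is a stereocentre, and C3 is a terminal methylene carbon.

The two single bonds at stake have reference lengths on either side of the step: the computation shows C3-O4 of length 1.43 Å at the path's start, and C2-C9 measuring 1.54 Å at the product end. How long are these two bonds at the saddle point? The computed structure shows lengths of 2.26 Å for C2-C9 and 1.94 Å for C3-O4 in the transition state.

How much bonding do they retain there? Throughout, Wiberg bond orders are those of GFN2-xTB. The new bond carries a bond order of 0.30 for C2-C9 in the transition structure, and the old one carries a bond order of 0.40 for C3-O4. What of the enol part, C8-C9 and O4-C8? It shows a bond order of 1.39 for C8-C9 and a bond order of 1.42 for O4-C8. And the allyl part, C1-C3 and C2-C1? It shows a bond order of 1.41 for C1-C3 and a bond order of 1.53 for C2-C1.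

How high does this saddle point lie? For the energy, the zero is the minimum at the start of the path, with gas-phase electronic energy, unless said otherwise. Behind energies and coordinates stands OrbMol v2 (a neural network potential). The calculation yields a 27.0 kcal/mol barrier. Where does the product stand? The computed result is a reaction energy that comes to -25.3 kcal/mol from the first minimum to the last. One starting conformer underlies the barrier. The potential mimics ωB97M-V with def2-TZVPD. A correction fitted to DFT on similar steps lowered the energy of the saddle point by three tenths of a kcal/mol.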